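What sits on and next to the reacting atoms can be read off the step as drawn: `O=C[C@]1(c2ccccc2)C[C@H:4]2[CH:6]=[CH:7][C@@H:2]1[C:1](=O)[O:5]2>>O=[C:1]=[O:5].O=C[C@]1(c2ccccc2)C[CH:4]=[CH:6][CH:7]=[CH:2]1`.

The step drawn here, read from left to right, is a retro-Diels-Alder loss of carbon dioxide from the bicyclic adduct of a 2-pyrone and an alkene.

How is the reactant built? C2 and C4 are its two bridgeheads, and each bears one hydrogen. Three bridges of two atoms join them. One is the alkene bridge, with C7 on C2 and C6 on C4. One is the cyclic ester, with C1 on C2 and O5 on C4; C1 also carries a carbonyl oxygen. The third runs from C4 through a methylene group to a ring carbon that bears a phenyl group and an aldehyde group, and that carbon is bonded to C2.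

What are the two products? C1 departs with O5 and its carbonyl oxygen as `O=[C:1]=[O:5]`. The other product is a six-membered ring of carbons alone, `O=C[C@]1(c2ccccc2)C[CH:4]=[CH:6][CH:7]=[CH:2]1`.

Which bonds are gone? Two bonds break: C2-C1, a carbon-carbon bond, and C4-O5, a carbon-oxygen bond.

Which bonds are new? Neither product holds a bond between atoms that were unbonded in the reactant. The change lies in bond multiplicity. C2-C7 rises to a double bond, as does C6-C4, and C7-C6 drops to a single bond. O5-C1 rises to a double bond.

What becomes of the two bridgeheads? Each is drawn as a stereocentre in the reactant, and each is an alkene carbon bearing one hydrogen in the ring product.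

The energies are electronic, in the gas phase; both levels are run on one set of geometries, from B3LYP-D3(BJ)/def2-SVP; reaction energies are differences between the separate, relaxed molecules of the two sides.

For this step the calculation gives a reaction energy of -4.8 kcal/mol at B3LYP-D3(BJ)/def2-SVP and of -3.6 kcal/mol at ωB97M-V/def2-TZVP: the reaction energy shifts by +1.2 kcal/mol.

In this class, with 384 steps counted, the same change of level shifts the reaction energy by +1.5 kcal/mol in the median, by +0.7 kcal/mol to +2.7 kcal/mol in eight of ten; among those counted, this step lies inside that span.

For a further step of this class, the class's rule gives that step's reaction energy at ωB97M-V/def2-TZVP as the one at B3LYP-D3(BJ)/def2-SVP plus 1.5 kcal/mol; 1.2 kcal/mol is the margin, as far as that span reaches from the median; the margin tells how well the one level can stand in for the other in this class, not how accurate either is.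

On this step: -4.8 kcal/mol plus 1.5 kcal/mol gives -3.3 kcal/mol; the calculation at ωB97M-V/def2-TZVP has -3.6 kcal/mol; the difference, 0.3 kcal/mol, is inside the margin.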